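Which groups sit on the reacting atoms? One partner is the same in all four members: the six-membered cyclic nitrone `C1CC[CH:7]=[N+:6]([O-:3])C1`. Its C7 carries a hydrogen and a ring methylene and is joined by a double bond to N6. N6 bears the formal positive charge, and O3, bonded to N6, bears the formal negative charge. The other partner is a terminal alkyne, drawn for the 1,3-dioxolan-2-yl member as `C1COC([C:4]#[CH:2])O1`. Its C2 carries a hydrogen, and its C4 carries the group that changes from member to member.

Which bonds change? For that member the reaction is drawn as `C1CC[CH:7]=[N+:6]([O-:3])C1.C1COC([C:4]#[CH:2])O1>>C1CC[C@@H:7]2[N:6](C1)[O:3][C:4](C1OCCO1)=[CH:2]2`. The same two bonds form in every member: C7-C2 and O3-C4. C7-N6 drops to a single bond, and the triple bond of the alkyne is drawn double in the product `[CH:2]1=[C:4](C2OCCO2)[O:3][N:6]2CCCC[C@@H:7]12`. At the transition state the reacting atoms form a ring of five atoms. The drawn product holds a five-membered ring of O3, N6, C7, C2 and C4, and this ring shares N6 and C7 with the six-membered ring.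

What differs between the members? The change lies in the atoms attached to C4, directly on the alkyne, and the four groups fall into two pairs as drawn. In the first pair a saturated carbon is bonded to C4. The alkyne `[CH:2]#[C:4]C1OCCO1` has the 1,3-dioxolan-2-yl group, whose attached carbon bears two ring oxygens. The alkyne `[CH:2]#[C:4]CC(=O)OC` has the (methoxycarbonyl)methyl group, where a methylene stands between C4 and the ester carbon. In the second pair an unsaturated ring carbon is bonded to C4. The alkyne `C#Cc1ccncc1` has the 4-pyridyl group, with the ring nitrogen opposite the point of attachment. The alkyne `C#Cc1ccco1` has the 2-furyl group, with the ring oxygen beside the point of attachment.

How might the barriers rank, judging from these drawings alone? The forecaster reasoned that the group on C4 would act through two channels. One channel would be the lowering of the empty pi orbital of the alkyne. The other would be stabilization of the transition structure by conjugation or polarization. The forecaster expected that the 4-pyridyl member would have the lowest barrier, because its electron-poor conjugated ring should pull that orbital down the furthest. The 2-furyl member should come second, because its electron-rich conjugated ring should lower the orbital less. The forecaster argued that the two saturated groups would offer no conjugation. It reasoned that the 1,3-dioxolan-2-yl group would pull through a single bond, and that the ester of the (methoxycarbonyl)methyl group would pull more weakly from one methylene further away. The forecaster concluded that the 1,3-dioxolan-2-yl member would lie below the (methoxycarbonyl)methyl member, and that the latter would have the highest barrier of the four.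

How high are the barriers in the calculation? Unless the sentence names something else, read every energy as electronic energy at ωB97M-V/def2-TZVP on geometries from B3LYP-D3(BJ)/def2-SVP in the gas phase and every barrier as measured from the complex of the two partners. The blind forecast that the barriers would rise in the order the 4-pyridyl member, the 2-furyl member, the 1,3-dioxolan-2-yl member and the (methoxycarbonyl)methyl member holds as far as the calculation tells them apart: in rising order of the barrier in electronic energy above the complex of the two partners at ωB97M-V/def2-TZVP//B3LYP-D3(BJ)/def2-SVP in the gas phase: the 4-pyridyl member, 14.9 kcal/mol, and the 2-furyl member, 15.7 kcal/mol, and the 1,3-dioxolan-2-yl member, 15.8 kcal/mol, about the same; the (methoxycarbonyl)methyl member, 21.0 kcal/mol. The four members span a range of 6.1 kcal/mol between the lowest and the highest value of the barrier in electronic energy above the complex of the two partners at ωB97M-V/def2-TZVP//B3LYP-D3(BJ)/def2-SVP in the gas phase in the series.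

What else changes from member to member? The reaction energy is the first quantity to ask about. In the calculation, in rising order of the reaction energy in electronic energy between the minima at the two ends of the path at ωB97M-V/def2-TZVP//B3LYP-D3(BJ)/def2-SVP in the gas phase: the 4-pyridyl member, -45.3 kcal/mol, and the 1,3-dioxolan-2-yl member, -44.8 kcal/mol, and the 2-furyl member, -44.6 kcal/mol, about the same; the (methoxycarbonyl)methyl member, -39.3 kcal/mol.

How far have the two new bonds come at the saddle point? Charges are IAO charges and bond orders are Wiberg bond orders in the IAO basis, at B3LYP-D3(BJ)/def2-SVP. The transition state is early in all four members. Take the pair joined to C4 through a saturated carbon. C7-C2 has made 32% of its change in bond order at the transition state of the 1,3-dioxolan-2-yl member, and O3-C4 has made 28% of its change in bond order. C7-C2 has made 37% of its change in bond order at the transition state of the (methoxycarbonyl)methyl member, and O3-C4 has made 31% of its change in bond order. The pair joined through a ring carbon comes now. C7-C2 has made 35% of its change in bond order at the transition state of the 4-pyridyl member, and O3-C4 has made 24% of its change in bond order. C7-C2 has made 36% of its change in bond order at the transition state of the 2-furyl member, and O3-C4 has made 22% of its change in bond order.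

What is the length of the forming C7-C2 at that point? The optimised structures give the answer for all four members: in rising order of the length of C7-C2 at the transition state: the 2-furyl member, 2.14 Å, and the (methoxycarbonyl)methyl member, 2.15 Å, and the 4-pyridyl member, 2.15 Å, about the same; the 1,3-dioxolan-2-yl member, 2.21 Å.

What charges do the two alkyne carbons carry at the saddle point? The pair with a saturated carbon on C4 has C2 with a charge of -0.28 e at the transition state of the 1,3-dioxolan-2-yl member and C2 with a charge of -0.28 e at the transition state of the (methoxycarbonyl)methyl member. The ring pair has C2 with a charge of -0.26 e at the transition state of the 4-pyridyl member and C2 with a charge of -0.25 e at the transition state of the 2-furyl member. The computed structures then place C4 with a charge of -0.02 e at the transition state of the 1,3-dioxolan-2-yl member and C4 with a charge of 0.03 e at the transition state of the (methoxycarbonyl)methyl member. For the ring pair there stand C4 with a charge of 0.01 e at the transition state of the 4-pyridyl member and C4 with a charge of -0.01 e at the transition state of the 2-furyl member.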